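Look at what is drawn first: `CCCCc1n[c:7]([Cl:6])c([C@H]2CC(c3ccc([N+](=O)[O-])cc3)=NN2C(C)=O)n1C.CCC[NH2:5]>>CCCCc1n[c:7]([NH2+:5]CCC)c([C@H]2CC(c3ccc([N+](=O)[O-])cc3)=NN2C(C)=O)n1C.[Cl-:6]`. The substrate has a five-membered core with two ring nitrogens. A second five-membered ring, with two adjacent nitrogens, carries an acetyl group and a nitrophenyl group. C7 carries the chlorine Cl6. One neighbour of C7 is a ring nitrogen with no substituent, and the other is the ring carbon that bears the second ring. The propylamine brings N5, with two hydrogens and a propyl chain. In the product, N5 sits on C7 with a formal positive charge, and the chlorine has left as chloride. C7-N5 forms and C7-Cl6 breaks.

The step is an attack of a neutral amine on a chlorine-bearing heteroaryl carbon.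

How high is the barrier of this step? What figure does the same saddle point get in free energy? And what happens to the figure if the two partners are counted in contact and not apart?

For the numbers, barriers count from the separate molecules, in gas-phase electronic energy, except where stated. A neural network potential named OrbMol v2 yielded the geometries and energies.

In the calculation, the saddle point stands at a 32.1 kcal/mol barrier, in electronic energy, above the isolated molecules. The path began from a single initial conformer.

Treating low modes after Grimme places each vibration's entropy between that of a harmonic oscillator and that of a free rotor, closer to the rotor the softer the vibration, while zero-point energy and enthalpy stay harmonic. The figure for the same saddle point is now a 46.4 kcal/mol barrier, in free energy (1 atm, 298 K, low modes after Grimme), above the separated molecules. The barrier measured from the isolated molecules rises by 14.3 kcal/mol as free energy is used instead of electronic energy.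

Two molecules offer two zeros for the count. The same saddle point also stands at a 37.4 kcal/mol barrier, in electronic energy, above the complex of the two partners. Counting from the complex of the two partners instead of the isolated molecules adds 5.3 kcal/mol to the electronic barrier. The same count gives a 39.3 kcal/mol barrier, in free energy, above the complex of both partners.

The step has a -21.7 kcal/mol reaction energy, in electronic energy, from one end of the path to the other, the products staying together as an ion pair (a count that starts at the reactant complex). The potential was fitted to ωB97M-V in def2-TZVPD. A shift fitted to DFT on similar steps lowered the energy of the saddle point by three tenths of a kcal/mol.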